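`CCC/[C:1](C)=[S+:9]/[O-:4].c1csc([C:2]#[CH:7])c1`

Which bonds have to be made and broken between C1, C2, O4, C7 and S9 in `CCC/[C:1](C)=[S+:9]/[O-:4].c1csc([C:2]#[CH:7])c1>>CCC[C@@:1]1(C)[S:9][O:4][CH:7]=[C:2]1c1cccs1`?

As drawn, from left to right, this step is a 1,3-dipolar cycloaddition of a sulfine (a thiocarbonyl oxide) to an alkyne. This sulfine has two forms, and this step starts from the one with the larger group on carbon across from the oxygen; its barrier and reaction energy count from that form alone.

Two bonds form, C1-C2 and O4-C7, and the drawing marks none as broken. In the same step C1-S9 drops to a single bond, and C2-C7 drops from a triple to a double bond.

What stands at these atoms in the two starting molecules? In the sulfine `CCC/[C:1](C)=[S+:9]/[O-:4]`, C1 bears a methyl group and a propyl group and is double-bonded to S9. S9 carries the formal positive charge and is joined to O4, which carries the formal negative charge. The alkyne `[CH:7]#[C:2]c1cccs1` is terminal: C7 bears the hydrogen, and C2 bears a thiophene ring through the ring carbon next to the ring sulfur.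

What does the product look like? The product `CCC[C@@:1]1(C)[S:9][O:4][CH:7]=[C:2]1c1cccs1` carries neither formal charge. Its ring runs through C1, S9, O4, C7 and C2 in that order. C1 is a stereocentre with the methyl group, the propyl group, S9 and C2 on it, and its configuration is as drawn.

The geometries are those optimised in the gas phase, and a solvent model enters by single-point energies on them; the barriers told here are electronic energies, all at B3LYP-D3(BJ)/def2-SVP; as its zero a barrier has the separated molecules. The barrier of this step is 12.3 kcal/mol in the gas phase, 16.5 kcal/mol in a conductor-like polarizable continuum model of acetonitrile: the change of medium shifts the barrier by +4.2 kcal/mol. In the class as counted, 695 steps, this change of medium moves the barrier by +3.1 kcal/mol in the median; +1.5 kcal/mol to +4.2 kcal/mol covers eight of ten steps; this step belongs to those counted and lies at the upper edge of that span. Turning to a further step of this class, the barrier in the conductor-like model of acetonitrile is estimated as the one in the gas phase plus 3.1 kcal/mol, plus or minus 1.6 kcal/mol (so far does the span reach from its median); that margin is on the change of medium alone; the margin of this class is larger than half of its median shift (1.6 kcal/mol against 3.1 kcal/mol): in eight of ten counted steps the barrier shifts the same way, by +1.5 kcal/mol at one end and +4.2 kcal/mol at the other. This step's barrier by the rule is 12.3 kcal/mol plus 3.1 kcal/mol, which is 15.4 kcal/mol, and the calculation in the conductor-like model of acetonitrile has 16.5 kcal/mol; the gap, 1.1 kcal/mol, lies inside the margin; without the 3.1 kcal/mol of the rule the gap is 4.2 kcal/mol. A basis as small as def2-SVP describes oxidised sulfur poorly. This step's gas-phase barrier is better taken from ωB97M-V/def2-TZVP, which on the same geometries gives 24.3 kcal/mol.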